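`[H]/N=[C:5](\[C:6](=O)O)[CH:2](C)[N:8](C)C`

The bonds of this step change in a ring of four reacting atoms at the saddle point, C2, C5, C6 and N8, and the reaction as drawn is `[H]/N=[C:5](\[C:6](=O)O)[CH:2](C)[N:8](C)C>>C[CH:2]=[C:5]=N.C[N:8](C)[C:6](=O)O`. The bonds that change in this step: a carbon-nitrogen bond forms, a carbon-carbon bond breaks, a carbon-nitrogen bond breaks and a carbon-carbon single bond becomes a double bond; the members of its class, steps that start from one molecule, drawn from two public data sets and recomputed here, share this pattern. The sorting looks at the changing bonds and at which of them share an atom, at nothing beyond in the molecule; the members hold up to 10 non-hydrogen atoms. The reactant is one neutral molecule built round C5, which is singly bonded to C2 and to C6 and doubly bonded to an imine nitrogen that bears one hydrogen. C6 is the carbon of a carboxylic acid group, with one doubly bonded oxygen and one hydroxyl oxygen. C2 bears one hydrogen, a methyl group and N8. N8 is a tertiary amine nitrogen with two methyl groups, and in the reactant it is linked to C6 through C2 and C5 alone. The new N8-C6 bond joins this amine nitrogen to the carboxyl carbon. C6-C5 breaks, and C2-N8 breaks in the same step, which parts the one molecule into two neutral products. C2-C5 rises to a double bond. One product is a ketenimine: C5 now has two double bonds, one to C2 and one to the nitrogen, and no other substituent. The other is dimethylcarbamic acid, in which N8 bears its two methyl groups and the carboxyl carbon C6. In this class one molecule passes through the saddle point; its barriers here are measured from the minimum at the reactant end of the path, at B3LYP-D3(BJ)/def2-SVP, gas phase, on that level's own geometries and harmonic frequencies. To the electronic barrier is added the change in zero-point energy, the energy that a molecule's vibrations keep even at absolute zero. This step has an electronic barrier of 68.0 kcal/mol; with zero-point energy it stands at 64.7 kcal/mol: a correction of -3.3 kcal/mol. 387 steps of the class are counted: their median correction is -2.6 kcal/mol, and four of five run from -3.4 kcal/mol to -1.6 kcal/mol; this step's correction lies inside that range. The rule to carry over: electronic barrier less 2.6 kcal/mol gives the barrier with zero-point energy, within 1.0 kcal/mol for at least four in five counted steps. The rule's answer for this step is 65.4 kcal/mol, the calculated barrier 64.7 kcal/mol; they part by 0.7 kcal/mol: inside the margin.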